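What has to be known at the outset is where the frontier orbitals of the two molecules lie. Partner A is `[CH:4]#[CH:6]`, which bears C4 and C6, and partner B is `[OH:8][S:2]c1ccccc1F`, which bears S2, O8 and H8. The calculation places the HOMO of partner A at -8.0 eV at B3LYP-D3(BJ)/def2-SVP and the LUMO of partner A at 1.0 eV at B3LYP-D3(BJ)/def2-SVP. Alongside these stand the HOMO of partner B at -6.1 eV at B3LYP-D3(BJ)/def2-SVP and the LUMO of partner B at -0.7 eV at B3LYP-D3(BJ)/def2-SVP. Which occupied orbital lies nearer the empty orbital of the other molecule? The gap from the HOMO of partner A to the LUMO of partner B at B3LYP-D3(BJ)/def2-SVP, 7.3 eV, is larger than the gap from the HOMO of partner B to the LUMO of partner A at B3LYP-D3(BJ)/def2-SVP, 7.0 eV.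

Orbital levels alone leave the bonds open, so the structures come next. The step as drawn is `[CH:4]#[CH:6].Fc1ccccc1[S:2][OH:8]>>Fc1ccccc1[S@:2]([CH:6]=[CH2:4])=[O:8]`. The step drawn here, read from left to right, is a syn addition of a sulfenic acid to an alkyne over five centres, giving the vinyl sulfoxide.

Reading the drawing, C4-H8 and C6-S2 form, and O8-H8 breaks. C4-C6 is drawn triple on the left and double on the right, and S2-O8 goes from single to double. S2 carries the aromatic ring, and a fluorine stands on the ring carbon next to the one bearing S2. What has to be settled? How many stages does the path have, how far has each bond come at the saddle point, and which way does charge move?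

The path has a single stage. At the saddle point, the optimised structure has lengths of 1.45 Å for C4-H8 and 2.37 Å for C6-S2 and 1.17 Å for O8-H8 at the transition state. Lengths alone give no measure of progress, and bond orders are needed for that. The charges are IAO charges and the bond orders are of Wiberg's kind, in the IAO basis, at B3LYP-D3(BJ)/def2-SVP. In these terms, C4-H8 has made 38% of its change in bond order at the transition state, C6-S2 has made 43% of its change in bond order, and O8-H8 has made 38% of its change in bond order. O8-H8 and C4-H8 are about equally far along at the transition state. Where does the saddle point lie between the two ends? On average the three forming and breaking bonds stand at 40% of their change in bond order at the transition state, and this is an early transition state.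

Which partner gives electrons? Partner B has given up 0.14 e of charge at the transition state, and partner A has taken up 0.14 e of charge at the transition state.

What does it cost to bend each partner into shape? An energy scale has to be fixed for that: what follows is electronic energy at ωB97M-V/def2-TZVP on geometries from B3LYP-D3(BJ)/def2-SVP in the gas phase, with each barrier counted from the separated molecules, wherever nothing else is named. The electronic distortion energy of partner B at B3LYP-D3(BJ)/def2-SVP in the gas phase, 19.1 kcal/mol, is larger than that of partner A, 16.7 kcal/mol. Against this cost stands an electronic interaction energy of -28.1 kcal/mol between the two distorted partners at the transition state at B3LYP-D3(BJ)/def2-SVP in the gas phase. The 16.7 kcal/mol of electronic energy to distort partner A, the 19.1 kcal/mol of electronic energy to distort partner B and the electronic interaction energy of -28.1 kcal/mol between them add up to the barrier of 7.7 kcal/mol in electronic energy above the separated molecules at B3LYP-D3(BJ)/def2-SVP in the gas phase.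

How high is the climb on the home scale? It comes out as a barrier of 13.2 kcal/mol at ωB97M-V/def2-TZVP//B3LYP-D3(BJ)/def2-SVP in the gas phase, in electronic energy, above the separated molecules. Where does the step end? It ends with a reaction energy of -31.0 kcal/mol at ωB97M-V/def2-TZVP//B3LYP-D3(BJ)/def2-SVP in the gas phase, in electronic energy, between the separate, relaxed molecules of the two sides.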